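What barrier, what lengths for the forming bonds and what kind of transition state belong to the step `COC(=O)[C:4](C)=[N+:3]=[N-:7].CCOC[C:5]#[CH:8]>>CCOC[C:5]1=[CH:8][C@:4](C)(C(=O)OC)[N:3]=[N:7]1`?

The forecaster thought of the diazo carbon C4 as the nucleophilic end of the dipole and of the terminal nitrogen N7 as the electrophilic end. The forecaster judged the alkyne to be essentially unactivated, with only a weakly withdrawing oxymethyl substituent on the internal carbon C5. It reasoned that the barrier would depend chiefly on a nucleophilic dipole meeting a poorly activated alkyne. The ester group on C4 should lower the occupied orbital of the dipole somewhat and should stabilise developing negative charge. The forecaster thought that this would leave the main electronic character of the step unchanged. C4-C8 was expected to be the more advanced of the two forming bonds, joining the nucleophilic carbon to the terminal alkyne carbon. N7-C5 was expected to trail, because nitrogen-carbon bond formation at the substituted alkyne carbon should be less favourable electronically and more hindered. The forecaster argued that the step should be strongly exothermic, since two sigma bonds and a ring would arise from a pi bond and a dipole. It concluded that the transition state should be early, with long forming bonds and modest distortion of the two molecules.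

The step drawn here, read from left to right, is a 1,3-dipolar cycloaddition of a diazo compound to an alkyne. Partner A is `COC(=O)[C:4](C)=[N+:3]=[N-:7]`, which bears N3, C4 and N7, and partner B is `[CH:8]#[C:5]COCC`, which bears C5 and C8. Partner A is drawn with a positive formal charge on N3 and a negative one on N7. Partner B is a terminal alkyne: C8 carries a hydrogen and C5 carries the ethoxymethyl side chain. As drawn, C4-C8 and N7-C5 are the two new bonds, so a ring of five atoms closes through C4, N3, N7, C5 and C8. C4-N3 drops to a single bond, the triple bond C8-C5 becomes a double bond, and the drawn product has a double bond between N3 and N7.

The path has a single stage, and its transition state has a single imaginary frequency of 459i cm-1. Of the stretching of the two forming bonds in the imaginary mode, C4-C8 makes up 60%. The reacting atoms there form a ring of five atoms, and the non-reacting carbonyl group on C4 is s-trans, with its oxygen on the side of its bond to C4 away from the double bond C4-N3.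

Now the forming bonds. The optimised structure has a C4-C8 distance of 2.20 Å at the transition state. The forecast of 2.22 Å for C4-C8 turned out 0.02 Å too long, which counts as a hit. The other forming bond shows an N7-C5 distance of 2.29 Å. The forecast of 2.52 Å for N7-C5 turned out 0.23 Å too long. The path ends with a C4-C8 distance of 1.50 Å at the product end of the path and an N7-C5 distance of 1.43 Å.

How far have the bonds come at the transition state? Here by bond order is meant the Wiberg bond order in the IAO basis, by charge the IAO charge, at B3LYP-D3(BJ)/def2-SVP. The bond order of C4-C8 at the transition state, 0.31, and that of N7-C5, 0.26, are about the same. The bonds already present in the partners stand at a bond order of 1.23 for C4-N3 at the transition state, a bond order of 2.53 for C8-C5 and a bond order of 2.29 for N3-N7. C4-C8 has covered 31% of the way to its product bond order, and N7-C5 has covered 24% of the way to its product bond order. The two forming bonds have made 28% of their change in bond order on average. The blind forecast that the transition state would be early holds: this is an early transition state. Partner A has given up 0.07 e of charge at the transition state, and partner B has taken up 0.07 e of charge at the transition state.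

What does the step cost in energy? Unless something else is named, an energy here is an electronic energy with zero-point energy at ωB97M-V/def2-TZVP on geometries from B3LYP-D3(BJ)/def2-SVP in the gas phase and a barrier is counted from the complex of the two partners. Over the whole step the calculation gives a reaction energy that comes to -42.8 kcal/mol between the minima at the two ends of the path, in electronic energy with zero-point energy at ωB97M-V/def2-TZVP//B3LYP-D3(BJ)/def2-SVP in the gas phase. The step has a barrier that comes to 20.5 kcal/mol above the complex of the two partners, in electronic energy with zero-point energy at ωB97M-V/def2-TZVP//B3LYP-D3(BJ)/def2-SVP in the gas phase. The blind forecast of 18.5 kcal/mol for the barrier in electronic energy with zero-point energy above the complex of the two partners at ωB97M-V/def2-TZVP//B3LYP-D3(BJ)/def2-SVP in the gas phase turned out 2.0 kcal/mol too low, which counts as a hit.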